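I begin with what the forecaster had in hand. It had the drawn structures, the list of bonds that change, the level, the medium and the question. It had no number from any calculation.

I look at the same drawing. The reactant is `C[CH:6](C)[CH2:1][O:3][N:4]=[C:9]=O` and the product is `C[CH:6](C)/[C:9]([O-])=[N:4]\[O+:3]=[CH2:1]`. C6 carries two methyl groups and is bonded to C1. C1 is bonded to O3, O3 to N4, N4 to C9. In the product C6 sits on C9. So C6-C9 forms and C6-C1 breaks. The chain from C1 through O3 and N4 to C9 stays joined. Count the reacting atoms: C6, C1, O3, N4, C9. That is a ring of five atoms at the transition state. The product is drawn with a positive formal charge on O3 and a negative one on the oxygen attached to C9.

Now the forecast. The forecaster pictured C6 bridging both of its partners on the way over. It reasoned that separated charges would be costly in the gas phase, so the product should lie above the reactant and the barrier should stand above that again. It argued that a carbon-carbon single bond would break while the new bond would be only partly made at the top. The forecaster thought the two methyl groups on C6 would ease the migration somewhat, and it thought C9 would welcome the incoming carbon. From the climb in energy the forecaster inferred a late transition state. It expected the breaking bond to be stretched a good deal, and it expected the forming bond to be shortened but still short of a full bond.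

I turn to the calculation, geometry before energy. The stretch starts from C6-C1 measuring 1.53 Å at the reactant end of the path. The saddle point shows 1.95 Å for C6-C9 and 2.24 Å for C6-C1 at the transition state. The new bond ends as C6-C9 measuring 1.56 Å at the product end of the path. On the course of the path, the path has a single stage.

How far have the bonds changed? One convention is needed: by bond order is meant the Wiberg bond order in the IAO basis, by charge the IAO charge, at B3LYP-D3(BJ)/def2-SVP. With that, C6-C9 has made 53% of its change in bond order at the transition state, and C6-C1 has made 66% of its change in bond order. On the average, the two forming and breaking bonds have made 60% of their change in bond order on average.

Now the energies. The convention: what follows is electronic energy at ωB97M-V/def2-TZVP on geometries from B3LYP-D3(BJ)/def2-SVP in the gas phase wherever nothing else is named, with each barrier counted from the minimum at the reactant end of the path. The calculation gives a barrier of 67.6 kcal/mol in electronic energy above the minimum at the reactant end of the path at ωB97M-V/def2-TZVP//B3LYP-D3(BJ)/def2-SVP in the gas phase. For the whole step it gives a reaction energy of 49.1 kcal/mol in electronic energy between the minima at the two ends of the path at ωB97M-V/def2-TZVP//B3LYP-D3(BJ)/def2-SVP in the gas phase.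

I go item by item. On the barrier: the blind forecast of 62.0 kcal/mol for the barrier in electronic energy above the minimum at the reactant end of the path at ωB97M-V/def2-TZVP//B3LYP-D3(BJ)/def2-SVP in the gas phase came out 5.6 kcal/mol too low. On the position of the saddle point: the blind forecast that the transition state would be late does not hold: the transition state is central. On the forming bond: the blind forecast of 2.20 Å for C6-C9 at the transition state came out 0.25 Å too long. On the breaking bond: the forecast of 2.15 Å for C6-C1 came out 0.09 Å too short, which counts as a hit.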